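Look at what hangs on the reacting atoms in this drawing: `FC(F)(F)[C:4]([CH:5]=[CH2:8])=[O:1].C1CO[CH:9]=[CH:7]C1>>FC(F)(F)[C:4]1=[CH:5][CH2:8][C@H:7]2CCCO[C@H:9]2[O:1]1`. As drawn, from left to right, this step is a hetero-Diels-Alder reaction of a heterodiene with an alkene.

The first partner is `FC(F)(F)[C:4]([CH:5]=[CH2:8])=[O:1]`, a vinyl ketone. Its carbonyl carbon C4 carries the oxygen O1, a trifluoromethyl group and the vinyl unit, which ends in the methylene carbon C8, with C5 as its inner carbon bearing one hydrogen. The second partner is `C1CO[CH:9]=[CH:7]C1`, a six-membered ring with one oxygen and one double bond, C7-C9. C9 is bonded directly to the ring oxygen, and C7 is bonded to a ring methylene; each of the two carries one hydrogen.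

The product is `FC(F)(F)[C:4]1=[CH:5][CH2:8][C@H:7]2CCCO[C@H:9]2[O:1]1`, two six-membered rings that share the C7-C9 edge. Two bonds form: C8-C7 ties the methylene end of the vinyl unit to the pyran ring, and O1-C9 ties the ketone oxygen to the carbon beside the ring oxygen. The new ring runs O1, C4, C5, C8, C7, C9. C4-O1, C8-C5 and C7-C9 each drop to a single bond, and C5-C4 rises to a double bond. C4 ends up as an alkene carbon bearing O1 and the trifluoromethyl group. C9 now carries two oxygens and is drawn as a stereocentre, as is C7.

Each reaction energy is taken between the separate, relaxed molecules of the two sides; both levels are run on one set of geometries, from B3LYP-D3(BJ)/def2-SVP; the comparison is of electronic energies in the gas phase. This step's reaction energy reads -29.8 kcal/mol at B3LYP/def2-SVP and -37.4 kcal/mol at B3LYP-D3(BJ)/def2-SVP: a shift of -7.6 kcal/mol. Within the class, over 174 counted steps, the same change of level shifts the reaction energy by -6.8 kcal/mol in the median, by -8.8 kcal/mol to -5.6 kcal/mol in eight of ten; this step, one of those counted, lies inside that span. Given a further step of the class, its reaction energy at B3LYP/def2-SVP less 6.8 kcal/mol stands for the one at B3LYP-D3(BJ)/def2-SVP; 2.0 kcal/mol is the margin, that span's farthest reach from its median; such a margin covers the move from one level to the other and says nothing of the error left at the second. Applied to this step, the rule turns -29.8 kcal/mol into -36.6 kcal/mol (less 6.8 kcal/mol); the calculation at B3LYP-D3(BJ)/def2-SVP has -37.4 kcal/mol, 0.8 kcal/mol away, inside the margin.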